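`F[C:5]([CH:4]=[CH2:9])=[CH2:6].C/[CH:1]=[CH:3]/C#N`

Six carbons make up the ring of reacting atoms at the saddle point: C9, C4, C5 and C6 from the diene `C=CC(=C)F`, C1 and C3 from the alkene `C/C=C/C#N`. With labels the whole step reads `F[C:5]([CH:4]=[CH2:9])=[CH2:6].C/[CH:1]=[CH:3]/C#N>>C[C@H:1]1[CH2:6][C:5](F)=[CH:4][CH2:9][C@@H:3]1C#N`.

Reading the drawn structures. C5 carries the fluorine, and C9 and C6 are the two methylene ends of the diene. C1 carries the methyl group, C3 the cyano group. Two bonds form: C9-C3 closes on the cyano side, and C6-C1 closes on the methyl side. C9-C4 drops to a single bond. C5-C6 drops to a single bond. C3-C1 drops to a single bond. C4-C5 rises to a double bond. The product `C[C@H]1CC(F)=CC[C@@H]1C#N` is a cyclohexene with the fluorine on the new double bond, and with methyl and cyano groups on neighbouring ring carbons. The approach in the calculation is exo.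

Note to self on the set-up: the saddle point and the minima on both sides were optimised at B3LYP-D3(BJ)/def2-SVP, and every other level is a single point on those structures.

Questions before I look at anything. How high is the barrier at the level of the geometries? What does each other level make of the same saddle point, and how far does each shift the number? What about the reaction energy?

Convention for these notes: what follows is electronic energy at B3LYP-D3(BJ)/def2-SVP in the gas phase wherever nothing else is named, with each barrier counted from the separated molecules.

At the level of the geometries the step has a barrier in electronic energy above the separated molecules at B3LYP-D3(BJ)/def2-SVP in the gas phase that comes to 14.9 kcal/mol. The matching value for the whole step is a -43.6 kcal/mol reaction energy in electronic energy between the separate, relaxed molecules of the two sides at B3LYP-D3(BJ)/def2-SVP in the gas phase.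

Next, the level that leaves the name of the functional and the basis set as they were. Here I find a barrier in electronic energy above the separated molecules at B3LYP/def2-SVP//B3LYP-D3(BJ)/def2-SVP in the gas phase that comes to 24.5 kcal/mol. As for the shift, going from B3LYP-D3(BJ)/def2-SVP to B3LYP/def2-SVP//B3LYP-D3(BJ)/def2-SVP, in electronic energy in the gas phase, raises the barrier, counted from the separated molecules, by 9.7 kcal/mol. For the two sides this level gives a -35.6 kcal/mol reaction energy in electronic energy between the separate, relaxed molecules of the two sides at B3LYP/def2-SVP//B3LYP-D3(BJ)/def2-SVP in the gas phase.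

Then the other basis set. The single points yield a barrier in electronic energy above the separated molecules at B3LYP-D3(BJ)/def2-TZVP//B3LYP-D3(BJ)/def2-SVP in the gas phase that comes to 18.2 kcal/mol, and going from B3LYP-D3(BJ)/def2-SVP to B3LYP-D3(BJ)/def2-TZVP//B3LYP-D3(BJ)/def2-SVP, in electronic energy in the gas phase, raises the barrier, counted from the separated molecules, by 3.3 kcal/mol. The step as a whole comes with a -36.8 kcal/mol reaction energy in electronic energy between the separate, relaxed molecules of the two sides at B3LYP-D3(BJ)/def2-TZVP//B3LYP-D3(BJ)/def2-SVP in the gas phase.

Now another functional name with the basis set of the geometries. The result is a barrier in electronic energy above the separated molecules at ωB97X-D/def2-SVP//B3LYP-D3(BJ)/def2-SVP in the gas phase that comes to 18.5 kcal/mol. Against the starting level, going from B3LYP-D3(BJ)/def2-SVP to ωB97X-D/def2-SVP//B3LYP-D3(BJ)/def2-SVP, in electronic energy in the gas phase, raises the barrier, counted from the separated molecules, by 3.6 kcal/mol. Alongside stands a -51.9 kcal/mol reaction energy in electronic energy between the separate, relaxed molecules of the two sides at ωB97X-D/def2-SVP//B3LYP-D3(BJ)/def2-SVP in the gas phase.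

One level remains. It returns a barrier in electronic energy above the separated molecules at M06-2X/def2-TZVP//B3LYP-D3(BJ)/def2-SVP in the gas phase that comes to 19.9 kcal/mol, with a -44.0 kcal/mol reaction energy in electronic energy between the separate, relaxed molecules of the two sides at M06-2X/def2-TZVP//B3LYP-D3(BJ)/def2-SVP in the gas phase. For the shift, going from B3LYP-D3(BJ)/def2-SVP to M06-2X/def2-TZVP//B3LYP-D3(BJ)/def2-SVP, in electronic energy in the gas phase, raises the barrier, counted from the separated molecules, by 5.1 kcal/mol.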